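You have two bonds to deal with in `C[C:9]#[N+:10][CH-:4]/[CH:1]=[C:8](/c1ccc(Cl)cc1)[CH3:6]>>C/[CH:9]=[N:10]/[CH:4]=[CH:1]\[C:8](c1ccc(Cl)cc1)=[CH2:6]`: H6-C6 has to break and H6-C9 has to form. The step drawn here, read from left to right, is a [1,6] shift of hydrogen from a methyl group, cis to the dipole on the far carbon of the vinyl group, to the nitrile carbon of a C-vinyl nitrile ylide, giving a 2-azatriene. Now read the surroundings of the reacting atoms. C6 is a methyl carbon on C8, and C8 also carries the para-chlorophenyl group. At the other end, C9 is the nitrile carbon, with a methyl group of its own, triple-bonded as drawn to the positively charged N10. Between them runs the chain through C8, C1, C4 and N10, with the formal negative charge on C4. What else has to change in the drawing? C6-C8 rises to a double bond, C8-C1 drops to a single bond, C1-C4 rises to a double bond, and C9-N10 drops from a triple to a double bond.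

That leaves your questions open. How long are the two bonds to H6 at the transition state, how far has each come, and how high is the climb? Begin with the reactant, where the calculation has an H6-C6 distance of 1.10 Å at the reactant end of the path. The optimised saddle point has lengths of 1.44 Å for H6-C9 and 1.29 Å for H6-C6 at the transition state. Next comes an H6-C9 distance of 1.11 Å at the product end of the path. What moves in the mode that crosses the saddle? The structure has a single imaginary frequency of 1012i cm-1. H6-C9 makes up 53% of the stretching of the two forming and breaking bonds in the imaginary mode, and H6-C6 makes up 47% of the stretching of the two forming and breaking bonds in the imaginary mode.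

How far has each bond come? Fix your terms: by bond order is meant the Wiberg bond order in the IAO basis, by charge the IAO charge, at B3LYP-D3(BJ)/def2-SVP. H6-C6 stands at 43% of its change in bond order at the transition state, and H6-C9 stands at 41% of its change in bond order. Which of the two has come further? H6-C6 and H6-C9 are about equally far along at the transition state. And where does this point lie between reactant and product? The transition state is central, and the path has a single stage.

What about the chain? The saddle point shows C6-C8 with a bond order of 1.23 at the transition state, C8-C1 with a bond order of 1.45 and C1-C4 with a bond order of 1.35. On the nitrogen side stands N10-C4 with a bond order of 1.38. Does H6 change its charge on the way? It carries a charge of 0.13 e on H6 at the reactant end of the path and a charge of 0.13 e on H6 at the transition state.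

So what does the step cost? Unless something else is named, an energy here is an electronic energy at B3LYP-D3(BJ)/def2-TZVP on geometries from B3LYP-D3(BJ)/def2-SVP in the gas phase and a barrier is counted from the minimum at the reactant end of the path. The calculation gives a barrier of 11.1 kcal/mol at B3LYP-D3(BJ)/def2-TZVP//B3LYP-D3(BJ)/def2-SVP in the gas phase, in electronic energy, above the minimum at the reactant end of the path. And where does the step end? The path closes with a reaction energy of -18.9 kcal/mol at B3LYP-D3(BJ)/def2-TZVP//B3LYP-D3(BJ)/def2-SVP in the gas phase, in electronic energy, between the minima at the two ends of the path.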